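Read from left to right, `CC(C)[S@:9](=O)[O:2][CH2:5][CH:7]=[CH2:1]>>CC(C)[S:9](=O)([CH2:1][CH:7]=[CH2:5])=[O:2]` has an isopropyl group and a terminal oxygen on the reacting sulfur S9, and a vinyl group on the reacting methylene carbon C5. As drawn, from left to right, this step is a [2,3] rearrangement of an allyl sulfinate to an allyl sulfone. The reactant is an ester of a sulfinic acid: S9, drawn as a stereocentre, is bonded to O2, and O2 to C5, which is joined to C7, the inner carbon of a carbon-carbon double bond whose outer end is the methylene carbon C1. The five atoms S9, O2, C5, C7 and C1 make up an open chain. The product is a sulfone with two oxygens on S9, one of them O2, and its sulfur bears no stereo mark. On the product side C1-S9 is a new bond, and C5-O2 is gone. C1-C7 drops to a single bond, C7-C5 rises to a double bond, and O2-S9 rises to a double bond. C1 is now the methylene carbon on sulfur, and C5 is the methylene end of the vinyl group.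

Electronic energies in the gas phase are used throughout; the geometries come from B3LYP-D3(BJ)/def2-SVP and stay the same at both levels; each reaction energy is taken between the reactant and the product, each at its lowest located minimum. For this step the calculation gives a reaction energy of -10.4 kcal/mol at M06-2X/def2-TZVP and of -12.1 kcal/mol at ωB97M-V/def2-TZVP; that is a shift of -1.7 kcal/mol. Over 98 counted steps of this class, the shift has its median at -2.1 kcal/mol; -2.4 kcal/mol to -1.8 kcal/mol holds eight of ten; among those counted, this step lies over that span. For a further step of this class, the class's rule gives that step's reaction energy at ωB97M-V/def2-TZVP as the one at M06-2X/def2-TZVP less 2.1 kcal/mol, allowing 0.3 kcal/mol, as far as that span reaches from the median; the margin tells how well the one level can stand in for the other in this class, not how accurate either is. Worked on this step, -10.4 kcal/mol less 2.1 kcal/mol makes -12.5 kcal/mol; at ωB97M-V/def2-TZVP the calculation gives -12.1 kcal/mol; the difference, 0.4 kcal/mol, is outside the margin; taken over unchanged, the value at M06-2X/def2-TZVP would lie 1.7 kcal/mol from the one at ωB97M-V/def2-TZVP.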